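The groups at the reacting atoms can be read straight off the drawing: `CC(=O)N[CH:6]=[CH2:8].Fc1c(F)c(F)c([C:10](=[O:2])[O:5][OH:7])c(F)c1F>>CC(=O)N[C@H:6]1[CH2:8][O:7]1.Fc1c(F)c(F)c([C:10]([OH:2])=[O:5])c(F)c1F`. As drawn, from left to right, this step is an epoxidation of an alkene by a peracid (the Prilezhaev reaction).

Take the alkene partner, `[CH2:8]=[CH:6]NC(C)=O`, and its double bond between C6 and C8. C6 carries one hydrogen and a nitrogen. That nitrogen keeps its own hydrogen and bears an acetyl group, which makes it an amide nitrogen bonded directly to the alkene carbon. C8 is a plain methylene end with two hydrogens and no other group.

Now the peracid, `[O:2]=[C:10]([O:5][OH:7])c1c(F)c(F)c(F)c(F)c1F`. Its reacting chain runs from C10 through O5 to O7, and O7 carries H7. C10 is the carbonyl carbon: it has a double bond to O2 and a single bond to O5, and it is attached directly to a benzene ring. That ring has six carbons. Five of them bear fluorine, and the sixth bears C10, which puts a fluorine on each of the two ring carbons next to the point of attachment. O5 and O7 form the peroxide link, with O7 as the outer oxygen.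

Follow the atoms from there. O7 is the oxygen that crosses to the alkene. O7-O5 breaks and O7-H7 breaks, leaving O7 with neither of its starting partners. At the alkene, C8-O7 forms and C6-O7 forms, and C8-C6 drops to a single bond. O7 now bridges the two carbons in a three-membered ring.

H7 takes a different route from O7. It crosses to the carbonyl oxygen, and H7-O2 forms. C10-O2 drops to a single bond, and O5-C10 rises to a double bond. The two oxygens on C10 have traded roles: O2 begins as the carbonyl oxygen and ends as the hydroxyl oxygen, while O5 begins in the peroxide link and ends as the carbonyl oxygen.

Three bonds form and two break in the same step. The products are the epoxide `CC(=O)N[C@H:6]1[CH2:8][O:7]1` and the acid `[O:5]=[C:10]([OH:2])c1c(F)c(F)c(F)c(F)c1F`. In the epoxide, C6 still holds the amide nitrogen and one hydrogen, and C8 is a ring methylene. In the acid, C10 stays attached to the ring with its five fluorines.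

Counted from the complex of the two partners, the energies are electronic, at B3LYP-D3(BJ)/def2-SVP in the gas phase; how far a bond has come is measured by the share made of its change in Wiberg bond order from end to end of the path. The step has a barrier of 14.1 kcal/mol and a reaction energy of -60.5 kcal/mol. The saddle point has C8-O7 at 2.03 Å (bond order 0.34), C6-O7 at 2.39 Å (bond order 0.14), H7-O2 at 1.74 Å (bond order 0.11), O7-H7 at 1.00 Å (bond order 0.75) and O7-O5 at 1.80 Å (bond order 0.54). There the several forming and breaking bonds have come 22% of their way on the mean; in its class, 176 steps computed alike, the median is 27% and eight of ten lie between 23% and 31%: this step lies at the lower edge of that span, within a point of its end. These steps split at their median reaction energy, -53.6 kcal/mol: the more downhill half has its saddle points at a median of 27%, the other half at 29%: in this class the bonds have come less far at the saddle points of the more downhill steps; this step is of the more downhill half. Its class beside two others computed alike, in the order of their median reaction energies; each gives that median and the median of how far the bonds have come at the saddle points: this step's own class, 176 steps: -53.6 kcal/mol, 27%; 468 steps of the kind a 1,3-dipolar cycloaddition of an azide to an alkene: -20.4 kcal/mol, 35%; 34 steps of the kind a [2+2] cycloreversion of a cyclobutanone to a ketene and an alkene: +22.7 kcal/mol, 52%. On a next step of this step's class allow for 4 points to either side of the class's median: eight of ten or more of its steps lie within that; less far the more downhill that next step is.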